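`[Cu:4]<-1(<-[C:2]2N(C(=C(N2C)C)C)C)(<-[CH2:3]=[CH:5]1CNC(=S)N/N=C1\C(=O)Nc2ccc(cc12)[N+](=O)[O-])[B:1]1OCCO1`

Copper Cu4 is the place to start, with its neighbours C2, B1, C3 and C5: `[Cu:4]<-1(<-[C:2]2N(C(=C(N2C)C)C)C)(<-[CH2:3]=[CH:5]1CNC(=S)N/N=C1\C(=O)Nc2ccc(cc12)[N+](=O)[O-])[B:1]1OCCO1>>[Cu:4](<-[C:2]1N(C(=C(C)N1C)C)C)[C@@H:5]([CH2:3][B:1]1OCCO1)CNC(N/N=C1/c2cc(ccc2NC1=O)[N+]([O-])=O)=S`. In the starting complex Cu4 holds a tetramethyl imidazolylidene carbene and a boryl group; the alkene C3-C5 also sits on Cu4, side-on. The boron B1 lies in a ring closed by an ethylene glycol bridge, and C5 bears a side chain carrying a thiourea and ending in a hydrazone of a nitro isatin. What happens here is an insertion of an alkene into a copper-boron bond that leaves copper on the inner carbon. As drawn, C3-B1 forms while Cu4-B1 and Cu4-C3 break. Energies and geometries were taken from a neural network potential named OrbMol v2; OrbMol v2 imitates ωB97M-V/def2-TZVPD, and a small network taught at that level on like steps corrected both geometries and energies. The complex was taken as a singlet throughout. The other steps of the cycle were not computed. No other reactive group of the molecule was tested. The direction of addition was fixed by the drawing and not found by the calculation, and the direction with Cu4 on C3 is not covered here.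

The forecaster saw the drawing, the kind of step, the method and a note on the starting form, and no number. The forecaster read the boryl group as a very strong donor whose boron keeps an empty p orbital, and it expected a four-centred migration in which C3 attacks B1 while C5 stays on Cu4. It judged the carbene a compact, strongly donating spectator and the alkene simple, unactivated and weakly held, and it reasoned that the remote nitroaryl unit would do little at the saddle. It expected a low but real barrier, with the branch at C5 costing a little compared with ethylene. It reasoned that a strong carbon-boron bond and a copper-carbon bond, replacing a copper-boron bond and a weak pi bond, made the step strongly downhill, with the metal back in a linear two-coordinate geometry. It also expected an early to middling saddle, with Cu4-B1 stretched only modestly and B1 still firmly bound as it began to bond with C3.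

Now the calculation. Barriers count from the starting form, as gas-phase electronic energy. The path climbs over an activation barrier of 6.7 kcal/mol. The path began from a single initial conformer. The forecast of 11.0 kcal/mol for the barrier turned out 4.3 kcal/mol too high. The end lies 30.4 kcal/mol below the start, which leaves an activation barrier of 37.1 kcal/mol for the way back. The guess for end minus start, -24.0 kcal/mol, turned out 6.4 kcal/mol too high.

On to the lengths, starting with the copper-boron contact. At the start Cu4-B1 is 2.05 Å, at the saddle point 2.03 Å. On Cu4-B1 at the saddle the forecaster named 2.14 Å, which is 0.11 Å too long. Next comes the side-on hold on the alkene. Cu4-C3 reads 1.96 Å in the transition state, against 2.03 Å at the start and 2.90 Å at the end. Cu4-C5 is 2.15 Å at the start, 2.04 Å at the saddle and 1.97 Å at the end. C5-C3 is 1.39 Å at the start, 1.48 Å at the saddle point and 1.55 Å at the end. The carbene contact is worth a note too. At the transition state Cu4-C2 comes to 1.92 Å; it is 1.99 Å at the start and 1.94 Å at the end. Last, the bond being made. At the end C3-B1 comes to 1.56 Å. The saddle-point length of C3-B1 is left out, as the method fixes it less well.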